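Structures as drawn: `CCS[C:4](=O)[O:7]/[CH:6]=[CH:8]\[CH:2]=[N:1]\C>>CCS[C:4](=O)[N:1](C)/[CH:2]=[CH:8]\[CH:6]=[O:7]`. C4 is a carbonyl carbon, and it bears an ethylthio group, its carbonyl oxygen and O7. O7 links C4 to the vinyl carbon C6. C6 is double-bonded to C8, with O7 and C2 on the same side of that double bond as drawn. C2 is the imine carbon, double-bonded to N1, and N1 carries a methyl group, which stands trans to C8 across N1-C2. C6, C8 and C2 each carry one hydrogen and nothing else outside the chain.

So the reactant holds a chain of five atoms, O7, C6, C8, C2 and N1, with the carbonyl group attached at the oxygen end. On the right of the arrow that carbonyl group sits on N1. C4 swaps partners: N1-C4 forms and O7-C4 breaks. The ethylthio group and the carbonyl oxygen stay on C4, and the methyl group stays on N1. N1 ends with three single bonds, to C2, to C4 and to its methyl carbon. O7 keeps C6 as its one partner and ends as the oxygen of an aldehyde.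

The double bonds of the chain have to shift by one position for that to work. C6-O7 rises to a double bond, C8-C6 drops to a single bond, C2-C8 rises to a double bond, and N1-C2 drops to a single bond. In the product, N1 and C6 stand on the same side of C2-C8 as drawn. That makes one bond formed, one broken and four changed in order, all in the same step.

How high is the barrier for carrying C4 from O7 to N1?

Energies are electronic, at B3LYP-D3(BJ)/def2-SVP; the barrier is counted from the minimum at the reactant end of the path; each number in a solvent rests on single points at the gas-phase geometries and is set against the gas phase; 0.5 kcal/mol or less counts as about the same.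

The calculation gives this transfer a barrier of 7.7 kcal/mol in the gas phase.

With the conductor-like model, acetonitrile lowers the barrier by 1.3 kcal/mol; toluene lowers it by 0.7 kcal/mol.

With SMD, acetonitrile lowers the barrier by 1.6 kcal/mol; toluene lowers it by 1.0 kcal/mol.

The conductor-like model and SMD lie within 0.5 kcal/mol of each other in the barrier, for each solvent.

By charge is meant the IAO charge.

The labelled atoms as drawn are the chain atoms N1, C2, C8, C6 and O7 plus the carbonyl carbon C4, and at them N1-C4 forms, O7-C4 breaks, C2-C8 and C6-O7 rise to double bonds, and N1-C2 and C8-C6 drop to single bonds.

At the transition state the labelled atoms bear about as much charge, signs aside, as at the reactant end of the path.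

In every 100 steps computed alike whose labelled atoms bear about as much charge, signs aside, at the transition state, acetonitrile in the conductor-like model lowers the barrier in 51, raises it in 16 and leaves it about the same in 33: this step belongs to the 51 with the lower barrier; in SMD acetonitrile lowers this step's barrier.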